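The bonds to make and break are read off `C[CH:2]=[CH2:5].[H]/N=C(\N)[C:1](=O)[CH3:3]>>[H]/N=C(\N)[C:1](=O)[CH2:5][CH:2](C)[CH3:3]`: C2-C3 and C5-C1 form, and C3-C1 breaks. The steps of its class are taken from two public data sets and computed anew: those in which the same pattern of bonds between the same elements forms, breaks and changes in order. Propene, `C[CH:2]=[CH2:5]`, brings the double bond C2-C5. C2 is its inner carbon and carries one hydrogen and the methyl group of propene, which plays no part in the bond changes. C5 is the end carbon, a methylene end with two hydrogens. The other molecule, `[H]/N=C(\N)[C:1](=O)[CH3:3]`, is a ketone with an amidine group on one side of the carbonyl. C1 is the carbonyl carbon. It bears the carbonyl oxygen, the methyl carbon C3 and the amidine carbon. The amidine carbon carries an amino group and a nitrogen joined to it by a double bond, and that nitrogen has one hydrogen. The carbonyl oxygen and the whole amidine group stay as drawn through the step, and so does every hydrogen. What happens is an exchange at C1. C3-C1 breaks, and C3, with its three hydrogens, ends up on C2 through the new bond C2-C3. C5 takes the place on C1 that C3 had, through the new bond C5-C1. C2-C5 drops to a single bond. All of these changes belong to the same step, and at its saddle point the reacting atoms form a ring of four atoms, with C1, C3, C2 and C5 in that order around it. In the product, `[H]/N=C(\N)[C:1](=O)[CH2:5][CH:2](C)[CH3:3]`, the new side chain on the ketone is an isobutyl group, with C5 as its methylene and C2 as its branching carbon, and C3 is one of the two methyl groups on C2. Barriers from the separated molecules, in electronic energy, in the gas phase, on geometries optimised at B3LYP-D3(BJ)/def2-SVP. At B3LYP/def2-SVP this step's barrier is 70.7 kcal/mol, at B3LYP-D3(BJ)/def2-SVP 62.9 kcal/mol: a move by -7.8 kcal/mol. Of its class 189 steps are computed alike: for them that move has a median of -7.1 kcal/mol, and eight of ten lie between -8.6 kcal/mol and -5.6 kcal/mol: this step lies inside that span. A next step of this class computed alike: its barrier at B3LYP/def2-SVP plus the class's median, give or take 1.5 kcal/mol, is what to expect at B3LYP-D3(BJ)/def2-SVP: it held in eight of ten or more of these steps. This step's own sum, 63.6 kcal/mol, misses its barrier at B3LYP-D3(BJ)/def2-SVP by 0.7 kcal/mol: within the allowance; taken as it is, the barrier at B3LYP/def2-SVP misses that at B3LYP-D3(BJ)/def2-SVP by 7.8 kcal/mol; this step is itself among the 189 steps counted.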